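The bonds to be made in `OC[c:5]1[n:11][n:3][cH:4][n:8][n:6]1.[CH:9]#[CH:7]>>OC[C@:5]12[N:11]=[N:3][C@H:4]([N:8]=[N:6]1)[CH:7]=[CH:9]2` are C5-C9 and C4-C7.

The step drawn here, read from left to right, is a Diels-Alder reaction of an azine with an alkyne.

The left side holds two molecules. One is a six-membered ring of two carbons and four nitrogens, running C5, N11, N3, C4, N8, N6 and back to C5, with the two carbons opposite each other. C5 carries a hydroxymethyl group and C4 a hydrogen. The other molecule is ethyne, whose carbons C9 and C7 are joined by a triple bond and bear one hydrogen each. The right side holds one molecule, a bicycle with C5 and C4 as bridgeheads and three bridges of two atoms each: N11 and N3, N6 and N8, C9 and C7. Any two bridges, with the bridgeheads, make up a six-membered ring. None of the drawn bonds is lost outright. C5-N6, C5-N11, N8-C4 and N3-C4 each drop to a single bond, while N11-N3 and N6-N8 each rise to a double bond. C9-C7, triple on the left, is double on the right. On the product side C5 has four neighbours, the hydroxymethyl carbon, N11, N6 and C9; C4 has N3, N8, C7 and its hydrogen.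

A reaction energy is the difference between the separate, relaxed molecules of the two sides; electronic energies in the gas phase are used throughout; one set of geometries, optimised at B3LYP-D3(BJ)/def2-SVP, serves both levels. From M06-2X/def2-TZVP to ωB97M-V/def2-TZVP this step's reaction energy goes from -40.3 kcal/mol to -42.3 kcal/mol, a shift of -2.0 kcal/mol. Among the 182 steps counted for this class, the shift has a median of -3.1 kcal/mol, eight of ten from -4.0 kcal/mol to -2.2 kcal/mol; among those counted, this step lies over that span. With a further step of this class in hand, take 3.1 kcal/mol off its reaction energy at M06-2X/def2-TZVP to estimate the one at ωB97M-V/def2-TZVP, usually to within 0.9 kcal/mol, that span's farthest reach from its median; the margin tells how well the one level can stand in for the other in this class, not how accurate either is. This step by the rule: -40.3 kcal/mol less 3.1 kcal/mol comes to -43.4 kcal/mol, where ωB97M-V/def2-TZVP gives -42.3 kcal/mol, 1.1 kcal/mol away, outside the margin; taken over unchanged, the value at M06-2X/def2-TZVP would lie 2.0 kcal/mol from the one at ωB97M-V/def2-TZVP.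

How often such an estimate holds was counted on some computed cases of the class; for further cases it may hold less often.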